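How high is the barrier of this step? Good question, and the drawing takes us there if we read it in order. Here is the step: `[Rh+2:2]<-1<-2<-3<-4(<-[c]5(C)[c]4([c]1(C)[c]3(C)[c-]25C)C)(<-[n:5]1c2c(c([nH]c1-c1cccc([cH:3]1)OCc1ccccc1)=O)cccc2)[O:1]C(C(C)(C)C)=[O:6]>>[Rh+2:2]<-1<-2<-3<-45(<-[O:1]=C([OH:6])C(C)(C)C)(<-[n:5]6c7ccccc7c([nH]c6-c6[c:3]5c(OCc5ccccc5)ccc6)=O)<-[c]5(C)[c-]1([c]2(C)[c]3(C)[c]45C)C`. What happens here is a metalation of an aromatic carbon by rhodium, with the proton passed to a bound carboxylate. Begin with the metal. The ligands of Rh2 at the start include pentamethylcyclopentadienyl and pivalate. The pivalate holds on by O1 alone, while O6, its other oxygen, hangs free beside the metal, and a tert-butyl group sits on the carboxylate carbon. N5 also sits on Rh2, and it belongs to a quinazolinone, whose ring carries a nitrogen with its hydrogen, a carbonyl and a fused benzene ring. The carbon next to N5 bears an aryl ring, and C3 on that ring holds H3. A benzyloxy group sits on the ring carbon beside C3. By the drawing, Rh2-C3 and H3-O6 form, and C3-H3 breaks. Follow the loop of atoms from Rh2 through O1 and the carboxylate carbon to O6, then across H3 to C3 and back to Rh2. At the end a new ring runs through Rh2, N5 and C3, and pivalic acid stays on the metal through O1. Behind energies and coordinates stands a neural network potential, OrbMol v2.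

The drawing leaves some things open. How far from the metal does C3 sit before anything happens? At the start C3 touches Rh2, a contact that is not drawn. Rh2-C3 is 2.21 Å at the saddle point, against 2.56 Å at the start and 2.04 Å at the end. How far has H3 travelled on its way across? C3-H3 is 1.10 Å at the start and 1.29 Å in the transition state. H3-O6 passes from 1.35 Å at the saddle to 0.98 Å at the end. The angle C3-H3-O6 is 167° in the transition state. What do the other holds on the metal do meanwhile? Rh2-O1 is 2.10 Å at the transition state, against 2.05 Å at the start and 2.17 Å at the end. At the start Rh2-N5 is 2.14 Å, at the saddle point 2.12 Å, at the end 2.11 Å. At the saddle point the angle O1-Rh2-C3 comes to 98°. The angle N5-Rh2-C3 moves from 76° in the transition state to 78° at the end.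

Now the energies, and what they count. Does the loss of the chelate belong in the barrier? Opening the carboxylate chelate comes before this step and is not in the barrier. OrbMol v2 imitates ωB97M-V/def2-TZVPD; a small network taught at that level on similar steps corrected the electronic energies. The system holds a single positive charge overall, and the counterion was left out. Numbers mean gas-phase electronic energy, counted from the starting minimum. The path passes through a saddle point 4.1 kcal/mol above the start. The path started from one starting conformer. Counted from the start, the final form is 11.9 kcal/mol lower. The final form faces a return barrier of 16.0 kcal/mol. Electronic energies include no zero-point energy, while a hydrogen moves in this step.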